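Bonds to make and break, by atom label, in `CC[C:3]#[N+:6][O-:2].O=C1C=C(Br)C(=O)[CH:1]=[CH:4]1>>CC[C:3]1=[N:6][O:2][C@H:1]2C(=O)C(Br)=CC(=O)[C@@H:4]12`. As drawn, from left to right, this step is a 1,3-dipolar cycloaddition of a nitrile oxide to an alkene. Two bonds form: C3-C4 and O2-C1. C3-N6 drops from a triple to a double bond. C4-C1 drops to a single bond. No bond breaks outright.

One molecule is the nitrile oxide `CC[C:3]#[N+:6][O-:2]`: an ethyl group on C3, C3 triple-bonded to N6, and N6 bonded to O2. N6 carries the formal plus charge and O2 the formal minus charge. The other is a bromobenzoquinone, `O=C1[CH:4]=[CH:1]C(=O)C(Br)=C1`, a six-membered ring with two carbonyl groups and two ring double bonds. C1 and C4 make up the ring double bond without bromine, and each carries one hydrogen. The bromine stands on the other ring double bond, on a carbon outside the bond changes. C1 and C4 each have one carbonyl carbon as a ring neighbour. The carbonyl carbon beside C1 is bonded to the bromine-bearing carbon, and the one beside C4 is bonded to the ring carbon that bears hydrogen. The two ends of the reacting double bond differ as drawn.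

The product `CC[C:3]1=[N:6][O:2][C@H:1]2C(=O)C(Br)=CC(=O)[C@@H:4]12` has a new five-membered ring of C3, N6, O2, C1 and C4, fused to the six-membered ring along C4-C1. C3 bears the ethyl group, a double bond to N6 and a single bond to C4. C1 bears O2 and one hydrogen, C4 bears C3 and one hydrogen, and both are drawn as stereocentres. N6 and O2 carry no formal charge in it. The bromine-bearing double bond and both carbonyl groups remain.

Gas phase, electronic energies, barriers from the complex of the two partners; the geometries come from B3LYP-D3(BJ)/def2-SVP. From the separated molecules this step's barrier at B3LYP-D3(BJ)/def2-SVP reads 1.9 kcal/mol; they first bind to a complex 11.5 kcal/mol below them, and from that complex the barriers here are counted. Keep basis-set superposition in mind: with a double-zeta basis, partners that sit close use each other's basis functions, so the complex and the saddle point both come out a few kcal/mol too low relative to the separated molecules. Between B3LYP-D3(BJ)/def2-SVP and ωB97M-V/def2-TZVP this step's barrier moves by +2.2 kcal/mol: from 13.4 kcal/mol to 15.6 kcal/mol. Among the 1,474 steps of its class computed alike the median move is +2.7 kcal/mol; between +1.7 kcal/mol and +3.5 kcal/mol lie eight of ten: this step lies inside that span. The barrier at B3LYP-D3(BJ)/def2-SVP with the class's median added came within 1.0 kcal/mol of the barrier at ωB97M-V/def2-TZVP in eight of ten or more of these steps: allow for as much on a next step of the class. For this step too the sum came within the allowance: 16.1 kcal/mol, 0.5 kcal/mol from its barrier at ωB97M-V/def2-TZVP; without the median added the miss is 2.2 kcal/mol; this step is one of the 1,474 steps counted.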